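A: How far can the median of a class stand in for one of its members? I want to try that on a hydrogen shift.

B: Draw the case, then.

A: The reactant is `C1NC12COC2`, with labels `C1OCC12[NH:5][CH2:3]2`. A three-membered ring holding N5 and C3 is joined through a single spiro carbon to a four-membered ring that holds an oxygen. C3 carries H3, and N5 carries a hydrogen of its own.

B: And the product?

A: `C1OCC12[NH2+:5][CH-:3]2`. The two rings are still there as drawn. The former H3 now sits on N5, which bears a formal positive charge, and C3 bears a formal negative charge.

B: So which bonds change?

A: Two. C3-H3 breaks, and N5-H3 forms. C3 and N5 are bonded neighbours, so the reacting atoms form a ring of three atoms at the saddle point.

B: Neutral on one side, separated formal charges on the other. How high is the climb? Say what your energies mean before you answer.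

A: The convention: unless something else is named, an energy here is an electronic energy at ωB97M-V/def2-TZVP on geometries from B3LYP-D3(BJ)/def2-SVP in the gas phase, and a barrier is counted from the minimum at the reactant end of the path. For this shift the calculation finds a barrier of 65.9 kcal/mol in electronic energy above the minimum at the reactant end of the path at ωB97M-V/def2-TZVP//B3LYP-D3(BJ)/def2-SVP in the gas phase.

B: And where does the path end?

A: The two ends are joined by a reaction energy of 49.7 kcal/mol in electronic energy between the minima at the two ends of the path at ωB97M-V/def2-TZVP//B3LYP-D3(BJ)/def2-SVP in the gas phase. As for the place of the saddle point, the transition state is central.

B: Now the class. What makes it one, and over which reactions do you count?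

A: I take the two questions in turn.

What makes these reactions one class: N5-H3 forms, and C3-H3 breaks; one reactant molecule; the data set of Grambow, Pattanaik and Green, computed anew at B3LYP-D3(BJ)/def2-SVP. Nothing else is shared by rule. The numbers of the class are counted over 52 of the reactions of this class from the data set of Grambow, Pattanaik and Green that we have computed anew, drawn by lot, each with a path of our own that joins its two ends.

B: What is the anchor?

A: The count yields a median barrier of the class of 69.9 kcal/mol in electronic energy above the minimum at the reactant end of the path. At the bottom end of the spread stands a 10th-percentile barrier of the class of 63.2 kcal/mol.

B: That median includes your own case. What does the card say when this reaction is taken out?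

A: In that test, the class card's estimate of 70.0 kcal/mol for the barrier in electronic energy above the minimum at the reactant end of the path at ωB97M-V/def2-TZVP//B3LYP-D3(BJ)/def2-SVP in the gas phase, made without this reaction, came out 4.1 kcal/mol too high.

B: How does the card do when the same test is put to the others?

A: The test leaves a mean absolute error of 6.9 kcal/mol for the card's own estimate of the barrier in electronic energy (the median of the other members), each member left out in turn.

B: Energies done. What about the geometry of the saddle points, starting with the breaking bond?

A: The class shows a median C3-H3 length of 1.39 Å at the transition states of the class, spread between a 10th-percentile C3-H3 length of 1.35 Å and a 90th-percentile C3-H3 length of 1.57 Å. For the forming bond there is a 10th-percentile N5-H3 length of 1.15 Å.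

B: And the card's lengths for this reaction?

A: For the breaking bond, the class card's estimate of 1.39 Å for C3-H3 at the transition state, made without this reaction, came out 0.01 Å too long. For the forming bond, the class card's estimate of 1.18 Å for N5-H3 at the transition state, made without this reaction, came out exactly right.

B: Against which lengths?

A: The optimised saddle point of this reaction has N5-H3 at 1.18 Å and C3-H3 at 1.38 Å at the transition state.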